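Which bonds have to be made and broken in `CC(=O)[N-:4]/[N+:5](C)=[N:8]/C.C[Se][CH:3]=[CH2:2]>>C[Se][C@H:3]1[N:8](C)[N:5](C)[N:4](C(C)=O)[CH2:2]1`? Two bonds form, N8-C3 and N4-C2. N8-N5 drops to a single bond, and C3-C2 drops to a single bond. Nothing breaks outright, and every heavy atom of both partners ends up in the product.

Now take the partners one at a time. What do you see in `C/[N:8]=[N+:5](\C)[N-:4]C(C)=O`? You see a chain of three nitrogens. N4 carries the acetyl group and a formal negative charge. N5, in the middle, carries a methyl group and a formal positive charge. N8 carries a methyl group and is double-bonded to N5. And what about `[CH2:2]=[CH:3][Se]C`? That is an alkene: C3 bears the selenium atom with its methyl group, and C2 is a methylene end.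

Where do the two ends of the chain go? N8 attaches to C3, the carbon with selenium on it, and N4 attaches to C2, the methylene end. Now count the ring in `C[Se][C@@H:3]1[CH2:2][N:4](C(C)=O)[N:5](C)[N:8]1C` for yourself: C3, N8, N5, N4 and C2 make five atoms, three of them nitrogen, in one unbroken run. Every bond of that ring is drawn single, and the formal charges of the chain are gone. The acetyl group stays on N4, the methyl groups stay on N5 and N8, and the selenium stays on C3.

How many steps do you have to deal with here? All four bond changes belong to the same step, with one saddle point between the complex of the two partners and the product, and its shape is endo. So what does it cost to reach that saddle point?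

Each number in a solvent rests on single points at the gas-phase geometries, in electronic energy at B3LYP-D3(BJ)/def2-SVP, and is set against the gas phase; the barrier is counted from the complex of the two partners; up to 0.5 kcal/mol counts as about the same. For the endo transition state the calculation gives a barrier of 17.6 kcal/mol in the gas phase. The conductor-like model raises the barrier by 0.6 kcal/mol in acetonitrile and raises it by 0.3 kcal/mol in toluene: the second counts as about the same as in the gas phase. SMD raises the barrier by 0.4 kcal/mol in acetonitrile and lowers it by 0.1 kcal/mol in toluene: both count as about the same as in the gas phase. The conductor-like model and SMD lie within 0.5 kcal/mol of each other in the barrier, for each solvent. The charges are IAO charges. The labelled atoms are N4, N5 and N8 of the nitrogen chain and C2 and C3 of the alkene: N8-C3 and N4-C2 form, N8-N5 drops to a single bond and C3-C2 drops to a single bond. The labelled atoms bear 0.29 e less charge, whatever its sign, at the transition state than at the reactant end of the path. Of every 100 steps computed alike whose labelled atoms bear over 0.10 e less charge, signs aside, at the transition state, acetonitrile in the conductor-like model lowers the barrier in 31, leaves it about the same in 35 and raises it in 34: this step is one of the 34 with the higher barrier; in SMD acetonitrile leaves this step's barrier about the same.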